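The first thought on seeing these structures concerns a five-membered ring that already holds its oxygen and needs only to shed a two-carbon bridge: `COC(=O)[C:7]1=[C:9](N(C)C(C)=O)[C@@H:4]2O[C@H:3]1[CH:5]=[CH:1]2>>COC(=O)[c:7]1[c:9](N(C)C(C)=O)[cH:4]o[cH:3]1.[CH:1]#[CH:5]`. As drawn, from left to right, this step is a retro-Diels-Alder loss of an alkyne from a 7-oxanorbornadiene to a furan. The reactant is a bicycle in which oxygen links the bridgeheads C3 and C4, C7 carries the ester group, and C9 carries an amide nitrogen with a methyl and an acetyl group on it. C5 and C1 form the etheno bridge, and the two bonds that break are C4-C1 and C3-C5. In the drawn furan, C4-C9 and C7-C3 gain double-bond character and C9-C7 drops to a single bond, while C5-C1 leaves as the triple bond of acetylene.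

The forecaster reasoned that the gain of the furan ring should be the main push behind the step. The forecaster argued that the transition state should already enjoy part of that gain, and that this should bring the barrier down. The forecaster thought that the ester on C7 and the amide nitrogen on C9 should act as a push-pull pair, and it expected this pair to lower the barrier further. The forecaster reasoned that these effects should leave the free energy barrier under the usual value for such fragmentations. The forecaster mistakenly assumed that the two breaking bonds were electronically equivalent, though C4-C1 lies on the amide side and C3-C5 on the ester side, and it expected both to stretch to a similar extent. The forecaster guessed one common length for C4-C1 and C3-C5. The forecaster judged that the breaking bonds should be long at the transition state, and that the saddle point should therefore be late.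

The calculation locates a saddle point with a single imaginary frequency of 576i cm-1, and the path runs in one stage. The optimised structures have C4-C1 at 1.54 Å at the reactant end of the path and then C4-C1 at 2.20 Å at the transition state. The forecast of 2.22 Å for C4-C1 came out 0.02 Å too long, which counts as a hit. At the other bridgehead they have C3-C5 at 1.55 Å at the reactant end of the path and then C3-C5 at 2.12 Å at the transition state. The forecast of 2.22 Å for C3-C5 came out 0.10 Å too long, which counts as a hit. C4-C1 at the transition state, 2.20 Å, is longer than C3-C5, 2.12 Å.

Length is one measure of change in a bond, and bond order is another. By bond order is meant the Wiberg bond order in the IAO basis, by charge the IAO charge, at B3LYP-D3(BJ)/def2-SVP. The bond order of C4-C1 at the transition state, 0.36, and that of C3-C5, 0.40, are about the same. C4-C1 stands at 63% of its change in bond order at the transition state, and C3-C5 stands at 59% of its change in bond order. On average the two breaking bonds stand at 61% of their change in bond order. The blind forecast that the transition state would be late holds: the saddle point is late.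

Turning to the motion across the barrier, C4-C1 makes up 49% of the stretching of the two breaking bonds in the imaginary mode, and C3-C5 makes up 51% of the stretching of the two breaking bonds in the imaginary mode. At the transition state, C4-C1 and C3-C5 are about equally far along, with a synchronicity of 0.96 at the transition state. The ring that becomes the furan shows a bond order of 1.29 for C4-C9 at the transition state, a bond order of 1.24 for C7-C3 and a bond order of 1.38 for C9-C7. The departing bridge shows a bond order of 2.50 for C5-C1.

The charges on the bridge carbons can be read in pairs. C5 has a charge of -0.16 e on C5 at the reactant end of the path and a charge of -0.23 e on C5 at the transition state. C1 has a charge of -0.15 e on C1 at the reactant end of the path and a charge of -0.19 e on C1 at the transition state. At the bridgeheads, C4 has a charge of 0.08 e on C4 at the reactant end of the path and a charge of 0.04 e on C4 at the transition state. C3 has a charge of 0.09 e on C3 at the reactant end of the path and a charge of 0.08 e on C3 at the transition state.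

What remains is the energy of the step. The level is ωB97M-V/def2-TZVP//B3LYP-D3(BJ)/def2-SVP in the gas phase and the energies are given in free energy (harmonic, 1 atm), unless something else is named; a barrier is counted from the reactant at its lowest located minimum. For the two ends of the step, the computed balance is a reaction energy in free energy (harmonic, 1 atm) between the separate, relaxed molecules of the two sides at ωB97M-V/def2-TZVP//B3LYP-D3(BJ)/def2-SVP in the gas phase that comes to 5.0 kcal/mol. Reaching the saddle point takes a 42.2 kcal/mol barrier in free energy (harmonic, 1 atm) above the reactant at its lowest located minimum at ωB97M-V/def2-TZVP//B3LYP-D3(BJ)/def2-SVP in the gas phase. The blind forecast of 31.0 kcal/mol for the barrier in free energy (harmonic, 1 atm) above the reactant at its lowest located minimum at ωB97M-V/def2-TZVP//B3LYP-D3(BJ)/def2-SVP in the gas phase came out 11.2 kcal/mol too low.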